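A: The forecaster had the two drawn structures, the list of changing bonds, the level and the medium. It had no number of the calculation. The reactant is `[H]/[N:3]=[C:7](\O)[C@H:4](O)[CH:1]=C` and the product is `C=[CH:1][NH:3]/[C:7](O)=[CH:4]\O`.

B: What do the drawings say by themselves?

A: In the reactant the vinyl carbon C1 is bonded to C4, the carbon that bears a hydroxyl group. In the product C1 is bonded to the nitrogen N3. C4-C1 breaks and C1-N3 forms. C4-C7 rises to a double bond, and C7-N3 drops to a single bond. The reacting atoms C1, C4, C7 and N3 make a ring of four.

B: How did the forecaster reason from that?

A: The forecaster pictured the alkenyl group shifting across the three-atom frame in a cyclic four-centre arrangement. It reasoned that such a shift would get no orbital help. It expected C1 to hover about equally distant from C4 and N3, and it expected both partial bonds to be stretched well beyond normal bonds.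

B: Which of the two did it think would be longer?

A: The forecaster thought the breaking carbon-carbon contact would be the longer one, because it judged nitrogen the smaller partner. With two partial bonds of like extent, the forecaster judged that the transition state would be central.

B: And the height?

A: The forecaster thought the hydroxyl on C4 could support whatever character develops there as its bond to C1 loosens. It also thought the vinyl group might spread some charge. The forecaster concluded that the cost of breaking a carbon-carbon sigma bond should dominate all the same, and it expected a high barrier.

B: Now the saddle point. What does its geometry look like?

A: The calculation gives lengths of 1.62 Å for C1-N3 and 1.81 Å for C4-C1 at the transition state.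

B: Before any bond order, what do these words mean here?

A: A note on that: bond orders are Wiberg bond orders in the IAO basis and charges are IAO charges, at B3LYP-D3(BJ)/def2-SVP on the data set's geometries. At the saddle point the calculation gives C1-N3 with a bond order of 0.72 at the transition state and C4-C1 with a bond order of 0.66. The frame has C4-C7 with a bond order of 1.08 and C7-N3 with a bond order of 1.51.

B: How far has each of the two come?

A: On each bond's share: C1-N3 stands at 64% of its change in bond order, and C4-C1 stands at 35% of its change in bond order. At the transition state, C1-N3 is further along than C4-C1. For the pair, the two forming and breaking bonds have made 49% of their change in bond order on average at the transition state.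

B: Any charge on the migrating carbon?

A: The calculation gives a charge of 0.00 e on C1, with a charge of -0.04 e on C4 and a charge of -0.28 e on N3.

B: Then the energies. By what convention?

A: The convention is this: unless something else is named, an energy here is an electronic energy at B3LYP-D3/TZVP in the gas phase, and a barrier is counted from the reactant as the data set optimised it on its own. The RGD1 data set gives the energies, at B3LYP-D3/TZVP; ours, on the set's geometries, are the bond orders and charges, at B3LYP-D3(BJ)/def2-SVP; the set assigned the saddle point to this reaction with a trained classifier, and it reports no path followed from it at a DFT level. The calculation gives a 78.6 kcal/mol barrier in electronic energy at B3LYP-D3/TZVP in the gas phase (above the reactant as the data set optimised it on its own).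

B: And the two sides against each other?

A: The calculation gives a reaction energy of 13.1 kcal/mol in electronic energy at B3LYP-D3/TZVP in the gas phase (between the molecules of the two sides, each as the data set optimised it on its own). For the way back it gives a reverse barrier in electronic energy at B3LYP-D3/TZVP in the gas phase (above the product as the data set optimised it on its own) that comes to 65.5 kcal/mol.

B: Take the verdicts one at a time. The forming bond?

A: On its length: the blind forecast of 2.05 Å for C1-N3 at the transition state was 0.43 Å too long.

B: The breaking bond?

A: On its length: the forecast of 2.15 Å for C4-C1 was 0.34 Å too long.

B: The position of the transition state?

A: On that: the blind forecast that the transition state would be central holds: the transition state is central.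

B: And the height?

A: On the barrier: the blind forecast of 52.0 kcal/mol for the barrier in electronic energy at B3LYP-D3/TZVP in the gas phase (above the reactant as the data set optimised it on its own) was 26.6 kcal/mol too low.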